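The bonds to make and break come first, and we read them off the labelled drawing: `CC(=O)c1ccc(/[C:9](=[CH:8]/[CH:2]=[CH2:4])[CH:3]=[CH2:7])cc1>>CC(=O)c1ccc([C:9]2=[CH:3][CH2:7][CH2:4][CH:2]=[CH:8]2)cc1`. C4-C7 forms and closes the ring, and that is the one new bond between atoms that start apart. Around it the drawn pattern shifts. C2-C8 rises to a double bond, and C9-C3 rises to a double bond. C4-C2 drops to a single bond, C8-C9 drops to a single bond, and C3-C7 drops to a single bond.

Now we change one thing. The group that varies sits on C9. We have the 4-acetylphenyl member, `[CH2:4]=[CH:2]/[CH:8]=[C:9](\[CH:3]=[CH2:7])c1ccc(C(C)=O)cc1`, and beside it the acetyl member, `[CH2:4]=[CH:2]/[CH:8]=[C:9](\[CH:3]=[CH2:7])C(C)=O`. In the acetyl member the carbonyl carbon is bonded directly to C9; in the 4-acetylphenyl member a benzene ring stands between C9 and that same acetyl group.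

Where is this relative to the reacting atoms? C9 is neither end of C4-C7, but it stands in C9-C3 and in C8-C9, two of the bonds whose drawn order changes. C7 lies two bonds from C9 by way of C3, and C4 lies three bonds from C9 by way of C8 and C2.

That leaves us with some open questions. What does the exchange of groups do to the barrier? Does it reach the new bond at all? Does it touch the charges at the two ends of that bond? And where does the step end in each case?

We take the barrier to begin with. What follows is electronic energy at ωB97M-V/def2-TZVP on geometries from B3LYP-D3(BJ)/def2-SVP in the gas phase, with each barrier counted from the reactant at its lowest located minimum, wherever nothing else is named. For our pair, going from the 4-acetylphenyl member to the acetyl member lowers the barrier in electronic energy above the reactant at its lowest located minimum at ωB97M-V/def2-TZVP//B3LYP-D3(BJ)/def2-SVP in the gas phase by 3.0 kcal/mol, from 29.2 kcal/mol to 26.2 kcal/mol.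

Next we put the two transition states side by side. By bond order is meant the Wiberg bond order in the IAO basis, by charge the IAO charge, at B3LYP-D3(BJ)/def2-SVP. The bond to ask about is the new one, C4-C7: how far has it come in each member, and what charge sits on C4 and on C7? The two members are about the same in the share of its change in bond order that C4-C7 has made, the charge on C4 and the charge on C7, all at the transition state.

Where does each saddle point stand on its path between reactant and product? Here the transition state is central in both members.

Then the end of the step, with the two rings on the board: `CC(=O)c1ccc(C2=CCCC=C2)cc1` and `CC(=O)C1=CCCC=C1`. For these, the reaction energy in electronic energy between the reactant and the product, each at its lowest located minimum at ωB97M-V/def2-TZVP//B3LYP-D3(BJ)/def2-SVP in the gas phase for the 4-acetylphenyl member, -21.0 kcal/mol, is higher than that for the acetyl member, -24.9 kcal/mol.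

We close with the barriers once again, this time from the calculation that supplies the geometries: the barrier in electronic energy above the reactant at its lowest located minimum at B3LYP-D3(BJ)/def2-SVP in the gas phase for the acetyl member, 23.7 kcal/mol, is lower than that for the 4-acetylphenyl member, 26.6 kcal/mol.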